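`COC(=O)[C:4](C(C)=O)=[N+:6]=[N-:7].C/[CH:2]=[CH:3]\C=O`

Start with the ring of five reacting atoms at the saddle point, C4, N6, N7, C2 and C3, in this reaction: `COC(=O)[C:4](C(C)=O)=[N+:6]=[N-:7].C/[CH:2]=[CH:3]\C=O>>COC(=O)[C@@:4]1(C(C)=O)[N:6]=[N:7][C@H:2](C)[C@@H:3]1C=O`. As drawn, from left to right, this step is a 1,3-dipolar cycloaddition of a diazo compound to an alkene. Now read the two sides as drawn. C4 carries the ester group and the acetyl group, C3 carries the aldehyde group, and C2 carries the methyl group. What must change? Two bonds form, C4-C3 and N7-C2. C4-N6 drops to a single bond, and C3-C2 drops to a single bond.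

The saddle point and the minima on both sides were optimised at B3LYP-D3(BJ)/def2-SVP, and every other level you meet today is a single point on those geometries. So you have two questions to keep in mind. How high is the barrier, and what is the reaction energy? And how far do those numbers differ from level to level?

Here the level is B3LYP-D3(BJ)/def2-SVP in the gas phase, energies are told in electronic energy and a barrier is measured from the separated molecules, save where something else is named. For the step before you, the calculation gives an 18.2 kcal/mol barrier in electronic energy above the separated molecules at B3LYP-D3(BJ)/def2-SVP in the gas phase. Across the whole step you find a -16.1 kcal/mol reaction energy in electronic energy between the separate, relaxed molecules of the two sides at B3LYP-D3(BJ)/def2-SVP in the gas phase.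

What happens if you change the basis set alone? You get a 16.4 kcal/mol barrier in electronic energy above the separated molecules at B3LYP-D3(BJ)/6-31G(d)//B3LYP-D3(BJ)/def2-SVP in the gas phase. The two sides then stand apart by a -18.5 kcal/mol reaction energy in electronic energy between the separate, relaxed molecules of the two sides at B3LYP-D3(BJ)/6-31G(d)//B3LYP-D3(BJ)/def2-SVP in the gas phase. Set against B3LYP-D3(BJ)/def2-SVP, B3LYP-D3(BJ)/6-31G(d)//B3LYP-D3(BJ)/def2-SVP lowers the barrier, counted from the separated molecules, by 1.8 kcal/mol; both barriers are in electronic energy in the gas phase.

Now take a level with a different name. Here the step has a 19.6 kcal/mol barrier in electronic energy above the separated molecules at PBE0-D3(BJ)/def2-TZVP//B3LYP-D3(BJ)/def2-SVP in the gas phase. For the two sides you read a -19.5 kcal/mol reaction energy in electronic energy between the separate, relaxed molecules of the two sides at PBE0-D3(BJ)/def2-TZVP//B3LYP-D3(BJ)/def2-SVP in the gas phase. Set against B3LYP-D3(BJ)/def2-SVP, PBE0-D3(BJ)/def2-TZVP//B3LYP-D3(BJ)/def2-SVP raises the barrier, counted from the separated molecules, by 1.4 kcal/mol; both barriers are in electronic energy in the gas phase.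

What comes next on your list? The calculation now offers a 22.4 kcal/mol barrier in electronic energy above the separated molecules at ωB97M-V/def2-TZVP//B3LYP-D3(BJ)/def2-SVP in the gas phase. Its companion is a -22.0 kcal/mol reaction energy in electronic energy between the separate, relaxed molecules of the two sides at ωB97M-V/def2-TZVP//B3LYP-D3(BJ)/def2-SVP in the gas phase. Set against B3LYP-D3(BJ)/def2-SVP, ωB97M-V/def2-TZVP//B3LYP-D3(BJ)/def2-SVP raises the barrier, counted from the separated molecules, by 4.2 kcal/mol; both barriers are in electronic energy in the gas phase.

The last two levels share one functional and differ in basis set, so take them as a pair. The one gives a 22.4 kcal/mol barrier in electronic energy above the separated molecules at ωB97X-D/6-311+G(d,p)//B3LYP-D3(BJ)/def2-SVP in the gas phase. With it comes a -20.9 kcal/mol reaction energy in electronic energy between the separate, relaxed molecules of the two sides at ωB97X-D/6-311+G(d,p)//B3LYP-D3(BJ)/def2-SVP in the gas phase. Set against B3LYP-D3(BJ)/def2-SVP, ωB97X-D/6-311+G(d,p)//B3LYP-D3(BJ)/def2-SVP raises the barrier, counted from the separated molecules, by 4.2 kcal/mol; both barriers are in electronic energy in the gas phase. And the other one? You find a 25.0 kcal/mol barrier in electronic energy above the separated molecules at ωB97X-D/def2-TZVP//B3LYP-D3(BJ)/def2-SVP in the gas phase. Beside it stands a -17.7 kcal/mol reaction energy in electronic energy between the separate, relaxed molecules of the two sides at ωB97X-D/def2-TZVP//B3LYP-D3(BJ)/def2-SVP in the gas phase. Set against B3LYP-D3(BJ)/def2-SVP, ωB97X-D/def2-TZVP//B3LYP-D3(BJ)/def2-SVP raises the barrier, counted from the separated molecules, by 6.8 kcal/mol; both barriers are in electronic energy in the gas phase.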